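Which groups sit on the reacting atoms? The step as drawn is `[CH2:5]=[N+:9]=[N-:4].CC[C:7](C)=[S:1]>>CC[C@@:7]1(C)[N:4]=[N:9][CH2:5][S:1]1`. In diazomethane, C5 carries two hydrogens and is double-bonded to the middle atom N9, which bears the positive formal charge; the terminal atom N4 bears the negative one. In the thiocarbonyl compound, C7 carries a methyl group and an ethyl group and is double-bonded to S1.

As drawn, from left to right, this step is a 1,3-dipolar cycloaddition of a diazo compound to a thiocarbonyl group.

Which bonds change? Two bonds form: C5-S1 joins the methylene carbon to sulfur, and N4-C7 joins the terminal nitrogen to the thiocarbonyl carbon. C5-N9 drops to a single bond, and S1-C7 drops to a single bond.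

What is new in the product? It holds a five-membered ring with one sulfur and two nitrogens in it, and the formal charges are gone. C7 now bears four different groups, methyl, ethyl, sulfur and nitrogen, and is drawn as a stereocentre.

Both barriers count from the separated molecules, at B3LYP-D3(BJ)/def2-SVP, with geometries and harmonic frequencies of that level, as ideal gases at 298.15 K and 1 atm each; in this class two molecules meet at the saddle point. To reach a free energy of activation the electronic barrier is corrected for zero-point energy, for thermal enthalpy and, through minus the temperature times its change, for entropy. In free energy the barrier of this step reads 17.1 kcal/mol, in electronic energy 2.7 kcal/mol: they differ by the correction, +14.4 kcal/mol. At the saddle point the two partners travel and tumble as one body; the free motion that is lost shows in the entropy term, +13.3 kcal/mol by itself. The class is counted over 44 steps: their median correction is +14.4 kcal/mol, and four in five of them fall between +13.7 kcal/mol and +14.9 kcal/mol; the step told here lies inside that range. The rule to carry over: electronic barrier plus 14.4 kcal/mol gives the barrier in free energy, within 0.7 kcal/mol for at least four in five counted steps. On this step the rule predicts 17.1 kcal/mol, the calculation finds 17.1 kcal/mol, 0.0 kcal/mol away, inside the margin.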